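`CC(=O)C[C@:5]1([Cl:8])[N:2]=[N:1]1`

Which bonds have to be made and broken at C5, N1 and N2 in `CC(=O)C[C@:5]1([Cl:8])[N:2]=[N:1]1>>CC(=O)C[C:5][Cl:8].[N:2]#[N:1]`?

The step drawn here, read from left to right, is a loss of dinitrogen from a diazirine to a carbene.

The drawing settles that question. C5-N2 and C5-N1 break, and N2-N1 is drawn double on the left and triple on the right. No bond forms between atoms that stand apart on the left.

What is the molecule on the left? `CC(=O)CC1(Cl)N=N1` is a three-membered ring of one carbon and two nitrogens. No atom on either side of the arrow carries a formal charge.

What sits at the ring carbon beyond the nitrogens? C5 bears Cl8 and a methylene group, and that methylene is joined to the carbonyl carbon of a methyl ketone.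

And what stands on the right? There are two molecules: `N#N` is dinitrogen, and `CC(=O)C[C:5][Cl:8]` is the carbene, whose C5 is drawn with two bonds.

Both reaction energies are differences between the separate, relaxed molecules of the two sides, product side less reactant side; in this class one molecule becomes two; geometries, harmonic frequencies and energies are all computed at B3LYP-D3(BJ)/def2-SVP in the gas phase; each species counts as an ideal gas at 1 atm, 298.15 K.

The electronic reaction energy of this step, 13.7 kcal/mol, becomes -1.2 kcal/mol in free energy: the correction amounts to -14.9 kcal/mol.

-12.1 kcal/mol is the entropy term by itself: splitting one molecule into two trades vibration for translation and rotation; the rest of the correction, -2.8 kcal/mol, is zero-point energy and thermal enthalpy.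

Over all 8,144 computed steps in which one molecule becomes two, whatever their class, none larger than 24 non-hydrogen atoms, -15.1 kcal/mol is the median correction, and from -17.1 kcal/mol to -13.3 kcal/mol lie four in five; so a step of no known class is estimated by its electronic reaction energy less 15.1 kcal/mol, with 2.0 kcal/mol as the margin. The margin is too narrow for some kinds of splitting, though, which take off about 18 kcal/mol.

-14.3 kcal/mol is the median correction of 107 counted steps of this one class; four in five of them lie from -14.8 kcal/mol to -12.9 kcal/mol; the step told here stands under that range.

The finer rule puts the reaction energy in free energy of a further step of the class at its electronic reaction energy less 14.3 kcal/mol, margin 1.4 kcal/mol, as far as that range reaches from the median; a margin here is on the correction alone, not on the reaction energy's own accuracy.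

For this step the coarser estimate is -1.4 kcal/mol, the computed value -1.2 kcal/mol: 0.2 kcal/mol away, inside the coarser rule's margin of 2.0 kcal/mol.

The class's rule on this step: 13.7 kcal/mol less 14.3 kcal/mol gives -0.6 kcal/mol, 0.6 kcal/mol from the computed -1.2 kcal/mol, inside the class's margin of 1.4 kcal/mol; here the coarser rule comes nearer; since the class's margin is the longer side of the class's range, a step beyond the end nearer the median can still lie inside that margin. With the geometries unchanged, a better level, ωB97M-V/def2-TZVP, gives this step an electronic reaction energy of +7.5 kcal/mol.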